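`C#[C:3][N:6](C)[C:9](C)=[O:7]`

Four atoms make up the ring in which the bonds change at the saddle point: C3, N6, C9 and O7. In the reactant `C#[C:3][N:6](C)[C:9](C)=[O:7]` the nitrogen N6 carries three carbon substituents: the alkynyl carbon C3, a methyl group, and the acyl carbon C9, which in turn bears a methyl group and the carbonyl oxygen O7. In the product `C#[C:3][O:7]/[C:9](C)=[N:6]/C` the ethynyl group sits on oxygen. Reading the two structures against each other gives the bookkeeping of the step. N6-C3 breaks. C3-O7 forms. N6-C9 rises to a double bond, and C9-O7 drops to a single bond. The alkynyl carbon thus passes from nitrogen to oxygen across the acyl carbon, and an amide becomes an imidate ester, all in the same step.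

The drawn structures leave the energetics open. How high is the climb to a saddle point in which C3 is held between N6 and O7? Where does the product lie relative to the reactant? And, the matter of chief interest in this discussion, how much do these two quantities move when the stationary points are kept and only the level of the energy evaluation is changed?

A convention is needed at this point: the level is B3LYP-D3(BJ)/def2-SVP in the gas phase and the energies are given in electronic energy, unless something else is named; a barrier is counted from the minimum at the reactant end of the path. For the geometry's own level the calculation gives a barrier of 59.4 kcal/mol in electronic energy above the minimum at the reactant end of the path at B3LYP-D3(BJ)/def2-SVP in the gas phase. The accompanying thermochemistry of the step is a reaction energy of 24.0 kcal/mol in electronic energy between the minima at the two ends of the path at B3LYP-D3(BJ)/def2-SVP in the gas phase.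

Two other functionals remain, and they are taken in turn. With the first of them the calculation gives a barrier of 60.9 kcal/mol in electronic energy above the minimum at the reactant end of the path at M06-2X/def2-TZVP//B3LYP-D3(BJ)/def2-SVP in the gas phase. Set against the starting value, going from B3LYP-D3(BJ)/def2-SVP to M06-2X/def2-TZVP//B3LYP-D3(BJ)/def2-SVP, in electronic energy in the gas phase, raises the barrier, counted from the minimum at the reactant end of the path, by 1.5 kcal/mol. The same treatment yields a reaction energy of 22.1 kcal/mol in electronic energy between the minima at the two ends of the path at M06-2X/def2-TZVP//B3LYP-D3(BJ)/def2-SVP in the gas phase.

With the second functional the calculation gives a barrier of 58.8 kcal/mol in electronic energy above the minimum at the reactant end of the path at ωB97M-V/def2-TZVP//B3LYP-D3(BJ)/def2-SVP in the gas phase, and for the two end points it gives a reaction energy of 23.2 kcal/mol in electronic energy between the minima at the two ends of the path at ωB97M-V/def2-TZVP//B3LYP-D3(BJ)/def2-SVP in the gas phase. As to the displacement of the barrier for this one saddle point, going from B3LYP-D3(BJ)/def2-SVP to ωB97M-V/def2-TZVP//B3LYP-D3(BJ)/def2-SVP, in electronic energy in the gas phase, moves the barrier, counted from the minimum at the reactant end of the path, by 0.6 kcal/mol, which counts as about the same.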